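`FC(F)(F)Oc1ccc[c:7]([N:2]=[N+:8]=[N-:5])[n:3]1>>FC(F)(F)Oc1ccc[c:7]2[n:2][n:8][n:5][n:3]12`

`c1cc(-c2ccoc2)[n:3][c:7]([N:2]=[N+:8]=[N-:5])c1>>c1cc(-c2ccoc2)[n:3]2[n:5][n:8][n:2][c:7]2c1`

Read from left to right, both reactions drawn here are of one class: each is an azide-tetrazole ring closure.

One group is swapped between the two structures: the trifluoromethoxy member carries a trifluoromethoxy group on its pyridine ring, joined through oxygen, and at that same ring position the 3-furyl member carries a furan ring, joined through a ring carbon that is not bonded to the furan oxygen. Each starting molecule is a pyridine with an azide group on C7, the carbon beside the ring nitrogen N3. The azide is a chain of three nitrogens: N2 sits on C7, N8 is the middle atom and N5 is the end atom. The swapped group sits on the other carbon beside N3, which places it next to an atom that gains a bond. In both reactions the end of the azide chain bonds to the ring nitrogen: N3-N5 forms. That is the one new bond in each reaction, and no bond breaks as drawn. C7-N2 gains double-bond character. Each product is a fused bicycle: a five-membered ring of C7, N2, N8, N5 and N3 built onto the six-membered ring, with C7 and N3 shared by both rings. The swapped group stays on its carbon beside N3.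

One set of geometries, from B3LYP-D3(BJ)/def2-SVP, serves both kinds of energy, and the harmonic frequencies come from there too; all barriers here come from one level, B3LYP-D3(BJ)/def2-SVP, in the gas phase; for either member a barrier is the height above the reactant at its lowest located minimum; which barrier is the lower is said only for gaps over 1.0 kcal/mol; the free energies are for 298.15 K, each molecule taken as an ideal gas at 1 atm.

For the trifluoromethoxy member the barrier in electronic energy is 26.2 kcal/mol, for the 3-furyl member it is 19.6 kcal/mol: the two lie 6.6 kcal/mol apart, and the 3-furyl member has the lower barrier.

The trifluoromethoxy member comes to a barrier of 26.2 kcal/mol in free energy, the 3-furyl member to one of 20.1 kcal/mol: the 3-furyl member has the lower barrier, by 6.1 kcal/mol.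

From electronic energy to free energy the trifluoromethoxy member's barrier moves by 0.0 kcal/mol and the 3-furyl member's by +0.5 kcal/mol: the gap (the 3-furyl member's barrier less the trifluoromethoxy member's) goes from -6.6 kcal/mol to -6.1 kcal/mol and so moves by 0.5 kcal/mol.

Across 424 counted pairs of 368 reactions in this class, a gap moves by 0.1 kcal/mol in the median where a barrier moves by 0.3 kcal/mol (sizes alone), and by 0.3 kcal/mol or less in eight pairs of ten; counted over the 82 pairs whose gap is called in electronic energy: the same order in free energy in 79, the other order in none, too close to call in 3; the count takes in this pair too.

Turning to a further pair of the class, take the gap in electronic energy as the estimate of the gap in free energy, usually to within 0.3 kcal/mol; a single barrier is another matter: its median move, 0.3 kcal/mol, is at least twice the gap's, 0.1 kcal/mol; none of these numbers says how accurate the harmonic treatment is.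

Worked on this pair: a move of 0.5 kcal/mol, beyond the allowance of 0.3 kcal/mol; and the order stands: the lower barrier is the 3-furyl member's in electronic energy and in free energy.

How often such an estimate holds was counted on some computed cases of the class; for further cases it may hold less often.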